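Which bonds have to be made and broken when you read this reaction from left to right, `CO[C@@H:9]1[C:5](=O)[CH:2]=[C:1]1c1ccc(C(F)(F)F)cc1>>CO/[CH:9]=[C:1](\c1ccc(C(F)(F)F)cc1)[CH:2]=[C:5]=O`?

The step drawn here, read from left to right, is an electrocyclic ring opening of a cyclobutenone to a vinylketene.

Start with the reactant, and you find a four-membered ring of C9, C5, C2 and C1. C5 is the carbonyl carbon of that ring, and the ring's carbon-carbon double bond lies between C2 and C1. Which bond is lost? C5-C9 breaks, and the ring opens there. Does any new pair of atoms become bonded? No: every other bond that changes joins atoms already joined in the reactant. C2-C1 drops to a single bond. C1-C9 rises to a double bond. C5-C2 rises to a double bond, and C5 keeps its oxygen, which gives you the ketene end of an open chain.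

What sits on these atoms? C9 carries a methoxy group and one hydrogen, and you can see from the drawing that it is a stereocentre in the reactant. In the product it is an alkene carbon and that stereocentre is gone. C1 carries a phenyl ring with a trifluoromethyl group in the para position, and C2 carries one hydrogen. C5 has no hydrogen on either side of the arrow. Now look at the geometry drawn for the product: the methoxy group and the aryl ring stand on the same side of C1-C9.

The structures are the gas-phase ones throughout, and a solvent model is laid on them in single-point calculations; the barriers told here are electronic energies, all at B3LYP-D3(BJ)/def2-SVP; as its zero a barrier has the reactant at its lowest located minimum.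

For this step the calculation gives a barrier of 21.7 kcal/mol in the gas phase and of 22.6 kcal/mol in a conductor-like polarizable continuum model of acetonitrile: the change of medium shifts the barrier by +0.9 kcal/mol.

Taking the 919 counted steps of the class together, the shift of the barrier has +1.4 kcal/mol as its median and +0.4 kcal/mol to +2.1 kcal/mol as the span of eight in ten; this step, itself counted, lies within that span.

As for a further step of this class, the barrier in the gas phase plus 1.4 kcal/mol serves as the estimate of the one in the conductor-like model of acetonitrile; the margin on that is 1.0 kcal/mol, the farthest that the span runs from its median; that margin is on the change of medium alone; more than half of the median shift is margin here (1.0 kcal/mol of 1.4 kcal/mol): the direction carries to a further step, the size much less so.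

This step's barrier by the rule is 21.7 kcal/mol plus 1.4 kcal/mol, which is 23.1 kcal/mol; the calculation in the conductor-like model of acetonitrile gives 22.6 kcal/mol; the gap, 0.5 kcal/mol, lies inside the margin; without the 1.4 kcal/mol of the rule the gap is 0.9 kcal/mol.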